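`C[N+:9](=[CH2:3])[CH2-:1].c1cc(C[C:6]#[CH:4])co1>>C[N:9]1[CH2:3][CH:4]=[C:6](Cc2ccoc2)[CH2:1]1`

`C[N+:9](=[CH2:3])[CH2-:1].FC(F)(F)C[C:6]#[CH:4]>>C[N:9]1[CH2:3][CH:4]=[C:6](CC(F)(F)F)[CH2:1]1`

The pair shown is made of two reactions of a single class: from left to right as drawn, a 1,3-dipolar cycloaddition of an azomethine ylide to an alkyne each time.

The single change: a 3-furyl group in the 3-furyl member, a trifluoromethyl group in the trifluoromethyl member. Left-hand side of each reaction: two molecules. One is the azomethine ylide, where N9 carries a methyl group, a double bond to C3 and a single bond to C1, with a formal plus charge on N9 and a formal minus charge on C1. The other is a terminal alkyne with the triple bond C4-C6, a hydrogen on C4, and on C6 a methylene carbon that bears the varied group. Right-hand side of each reaction: one molecule, a five-membered ring of N9, C3, C4, C6 and C1. Both members make the same changes. C3-C4 forms and C1-C6 forms, two new bonds. The C3-N9 double bond drops to a single bond. C4-C6 is triple on the left and double on the right. The formal charges on N9 and C1 are gone. The varied group stands on no atom whose bonds change. On both sides it is attached to the methylene carbon on C6, two bonds away from C6.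

The structures of reactants and products were optimised once, at B3LYP-D3(BJ)/def2-SVP, and both levels use them; a difference of 1.0 kcal/mol or less is too close to call; above that, the lower reaction energy is the more negative or less positive one; what is compared throughout is the electronic reaction energy in the gas phase; for both members the reaction energy is taken between the separate, relaxed molecules of the two sides, right-hand side less left-hand side.

The 3-furyl member's reaction energy at M06-2X/def2-TZVP amounts to -83.7 kcal/mol, the trifluoromethyl member's to -84.8 kcal/mol; the two differ by 1.1 kcal/mol, with the trifluoromethyl member the lower.

The reaction energies at ωB97M-V/def2-TZVP are -88.4 kcal/mol (the 3-furyl member) and -89.3 kcal/mol (the trifluoromethyl member): a difference of 0.9 kcal/mol, too close to call.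

The difference, the trifluoromethyl member's reaction energy less the 3-furyl member's, is itself a reaction energy: that of a formal exchange, the trifluoromethyl member's reaction run forwards and the 3-furyl member's run backwards.

The shifts from M06-2X/def2-TZVP to ωB97M-V/def2-TZVP are -4.7 kcal/mol (the 3-furyl member) and -4.5 kcal/mol (the trifluoromethyl member); with its sign, the difference is -1.1 kcal/mol before and -0.9 kcal/mol after the change, 0.2 kcal/mol apart.

From 374 reactions of this class 545 pairs were formed and counted: a pair's difference changes by a median of 0.3 kcal/mol, against 5.4 kcal/mol for a reaction energy alone, both as sizes; in eight pairs out of ten the change is 0.9 kcal/mol or less; 467 pairs can be ranked at M06-2X/def2-TZVP, and at ωB97M-V/def2-TZVP the ranking is unchanged in 461, reversed in none and lost, as too close, in 6; that count includes this pair.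

For a pair of the class that was not counted, take the difference as it stands at M06-2X/def2-TZVP and use that value at ωB97M-V/def2-TZVP: eight pairs out of ten stay within 0.9 kcal/mol; the lower member stays the lower in 461 of 467 pairs that can be ranked; for a single reaction energy the median shift is 5.4 kcal/mol, two times the difference's 0.3 kcal/mol or more; the 0.9 kcal/mol reflects how the differences scatter, not how accurate either level is.

This pair: a change of 0.2 kcal/mol in the difference, within the 0.9 kcal/mol that covers eight pairs in ten; and a ranking is possible at M06-2X/def2-TZVP (the trifluoromethyl member lower) but not at ωB97M-V/def2-TZVP.

How often such an estimate holds was counted on some computed cases of the class; for further cases it may hold less often.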